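The forecast starts from what a drawing shows: the two structures, the bonds that change, the level and the medium. Every energy and every length of the calculation stays hidden from it. The reaction as drawn is `CO[C:6](=[CH2:4])[C:1](OC)=[CH2:9].FC[CH:7]=[O:5]>>CO[C:6]1=[C:1](OC)[CH2:9][O:5][C@@H:7](CF)[CH2:4]1`. The step drawn here, read from left to right, is a hetero-Diels-Alder reaction of a diene with a heterodienophile. Partner A is `[CH2:4]=[C:6](OC)[C:1](=[CH2:9])OC`, which bears C1, C4, C6 and C9, and partner B is `[O:5]=[CH:7]CF`, which bears O5 and C7. In partner A the methylene ends are C4 and C9, and the inner carbons C6 and C1 each bear a methoxy group. In partner B the aldehyde carbon C7 bears the fluoromethyl group and is double-bonded to O5. C4-C7 forms and C9-O5 forms, so a six-membered ring closes. In that ring C6-C1 rises to a double bond, while C4-C6, C1-C9 and C7-O5 each drop to a single bond.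

The forecaster reasoned that the two methoxy groups would push electron density onto C4 and C9. It thought that the fluoromethyl group would pull density from C7. The forecaster judged O5 to be the weaker partner for bond formation. From the structures, C4-C7 would be expected to form ahead of C9-O5. The forecaster pictured a strongly asynchronous step with C4-C7 well formed at the saddle point, and it expected C9-O5 to stay clearly the longer of the two. The forecaster reasoned that the electron-rich diene and the electron-poor carbonyl would be well matched, and it judged the barrier by that match. The forecaster thought that the reaction would be clearly exothermic, so the transition state should not be late. The forecaster concluded that one bond well formed and the other barely begun would make a central transition state overall.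

The calculation follows the exo path, and at its transition state the reacting atoms form a ring of six atoms. Unless the sentence names something else, read every energy as electronic energy at PBE0-D3(BJ)/def2-SVP on geometries from B3LYP-D3(BJ)/def2-SVP in the gas phase and every barrier as measured from the separated molecules. Between the separated partners, the gap from the HOMO of partner A to the LUMO of partner B at B3LYP-D3(BJ)/def2-SVP, 4.7 eV, is smaller than the gap from the HOMO of partner B to the LUMO of partner A at B3LYP-D3(BJ)/def2-SVP, 7.4 eV. The optimised saddle point has a single imaginary frequency of 339i cm-1, and the path has a single stage. For its height, one set of structures, the saddle point and the minima on both sides as optimised at B3LYP-D3(BJ)/def2-SVP, gives a barrier in electronic energy above the separated molecules in the gas phase of 20.0 kcal/mol at B3LYP-D3(BJ)/def2-SVP, 19.3 kcal/mol at PBE0-D3(BJ)/def2-TZVP, 23.5 kcal/mol at ωB97X-D/def2-SVP, 25.7 kcal/mol at ωB97X-D/def2-TZVP and 17.6 kcal/mol at PBE0-D3(BJ)/def2-SVP. The blind forecast of 22.0 kcal/mol for the barrier in electronic energy above the separated molecules at PBE0-D3(BJ)/def2-SVP//B3LYP-D3(BJ)/def2-SVP in the gas phase lies 4.4 kcal/mol over the calculated value. Across the whole step the calculation gives a -30.7 kcal/mol reaction energy at PBE0-D3(BJ)/def2-SVP//B3LYP-D3(BJ)/def2-SVP in the gas phase, in electronic energy, between the separate, relaxed molecules of the two sides.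

The geometry of the saddle point starts with the carbon-carbon contact: the optimised structure has a C4-C7 distance of 1.77 Å at the transition state. The forecast of 2.05 Å for C4-C7 is 0.28 Å longer than the calculated value. The carbon-oxygen contact has a C9-O5 distance of 2.30 Å. The forecast of 2.35 Å for C9-O5 is 0.05 Å longer than the calculated value and counts as a hit. In the product ring these contacts have become bonds, with a C4-C7 distance of 1.53 Å at the product end of the path and a C9-O5 distance of 1.41 Å.

By bond order is meant the Wiberg bond order in the IAO basis, by charge the IAO charge, at B3LYP-D3(BJ)/def2-SVP. The bonds of the diene frame carry a bond order of 1.22 for C6-C1 at the transition state, a bond order of 1.23 for C4-C6 and a bond order of 1.53 for C1-C9. The carbonyl bond stands at a bond order of 1.34 for C7-O5. On the carbonyl carbon the charges give C7 with a charge of 0.26 e at the reactant end of the path and then C7 with a charge of 0.15 e at the transition state. On the oxygen the pair is O5 with a charge of -0.38 e at the reactant end of the path and O5 with a charge of -0.54 e at the transition state. Between the molecules, partner A has given up 0.36 e of charge at the transition state, and partner B has taken up 0.36 e of charge at the transition state.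

How far has each new bond come? The forming bonds carry a bond order of 0.66 for C4-C7 at the transition state and a bond order of 0.24 for C9-O5. In terms of progress, C4-C7 has made 66% of its change in bond order, and C9-O5 has made 25% of its change in bond order. In the motion across the saddle point, C4-C7 makes up 56% of the stretching of the two forming bonds in the imaginary mode, and C9-O5 makes up 44% of the stretching of the two forming bonds in the imaginary mode. The two forming bonds have made 46% of their change in bond order on average at the transition state. The blind forecast that the transition state would be central holds: this is a central transition state. With the geometries unchanged, a better level, ωB97M-V/def2-TZVP, gives this step a barrier of 26.2 kcal/mol and a reaction energy of -21.8 kcal/mol.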